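`O=c1[nH]c2c(cc1S(=O)(=O)c1ccccc1)[C:5](=[O:1])CCC2.[RuH2:3]<-1<-2(<-[C-]#[O+])<-[P](C)(C)CC[NH:6]1CC[P]2(C)C`

Next to the metal sit two hydrides, H3 among them, and the nitrogen N6 with its H6, while the partner is a ketone, C5 bonded to O1, in a saturated ring fused to a pyridone: `O=c1[nH]c2c(cc1S(=O)(=O)c1ccccc1)[C:5](=[O:1])CCC2.[RuH2:3]<-1<-2(<-[C-]#[O+])<-[P](C)(C)CC[NH:6]1CC[P]2(C)C>>O=c1[nH]c2c(cc1S(=O)(=O)c1ccccc1)[C@H:5]([O-:1])CCC2.[RuH+:3]<-1<-2(<-[NH:6](CC[P]2(C)C)CC[P]1(C)C)<-[C-]#[O+]`

The step is the shift of a hydride from a pincer complex of ruthenium to a carbonyl group, as far as the ion pair. The ligands of Ru3 at the start include carbon monoxide and an amine pincer with two dimethylphosphino arms. Arrows in the drawing mark ligands that give both electrons of the bond. OrbMol v2 (a neural network potential) yielded both geometries and energies.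

On the partner, the pyridone ring nitrogen carries a hydrogen, and a phenylsulfonyl group sits on the ring carbon next to the pyridone carbonyl. As the drawing has it, C5-H3 forms, and Ru3-H3 breaks. In the drawn end, C5 carries O1, the former H3 and two ring carbons, O1 is an alkoxide oxygen, and the ruthenium fragment is a cation that keeps its second hydride and its carbon monoxide.

The drawing leaves several things open. Do the partners meet before H3 moves? How far has H3 travelled at the top, and where does H6 stand then? Does H3 part from Ru3 at the finish, and does H6 leave N6? What does the step cost?

The two drawn molecules lie together as one complex at the start. No bond lengths are given for the start and the end, as too few were checked.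

C5-H3 reads 1.57 Å at the top, and Ru3-H3 is 1.78 Å at the top. O1···H6 stands at 1.91 Å at the top, while N6-H6 reads 1.03 Å at the top. O1-C5 is 1.25 Å at the top, and Ru3-N6 is 2.18 Å at the top. At the top the angle Ru3-H3-C5 comes to 145°, and the angle N6-H6-O1 measures 149° at the top.

It is not drawn, but at the end H3 is still held by Ru3 as well. At the end H6 is still on N6 and holds O1, and the two ions lie together as a pair.

OrbMol v2 was fitted to ωB97M-V/def2-TZVPD; a small network taught at this level on similar steps corrected its electronic energies. Zero-point energy is left out of the electronic energies, while a hydrogen moves in this step. The measure is gas-phase electronic energy, from the starting form.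

The path crosses a saddle point 12.9 kcal/mol above the start. The barrier is counted from one arrangement and conformer of the partners, and a lower one may exist.

The step ends 10.9 kcal/mol above its start, and H3 returns to the ketone's start over 2.0 kcal/mol for the reverse step. One barrier of the step, forward or back, lies near the method's error.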